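A: Here is the step as drawn: `C[C:5]#[C:8][CH2:1][O:7][S@@:9](=O)c1ccccc1Cl>>C[C:5](=[C:8]=[CH2:1])[S:9](=O)(c1ccccc1Cl)=[O:7]`. C1 is a methylene that carries O7 and is bonded to the alkyne carbon C8. O7 links C1 to the sulfur S9, and S9 also holds a second oxygen and a benzene ring with a chlorine beside the point of attachment. The other alkyne carbon, C5, carries a methyl group.

B: Which bonds change?

A: C5-S9 forms and C1-O7 breaks. C8-C1 rises to a double bond, O7-S9 rises to a double bond, and C5-C8 is drawn triple on the left and double on the right. At the transition state the reacting atoms C5, C8, C1, O7 and S9 form a ring of five atoms. As drawn, from left to right, this step is a [2,3] rearrangement of a propargyl sulfinate to an allenyl sulfone.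

B: How high is the saddle point? And how many numbers can "the barrier" of this one saddle point take when the kind of energy or the level changes?

A: Begin with the convention: unless the sentence names something else, read every energy as electronic energy at ωB97M-V/def2-TZVP on geometries from B3LYP-D3(BJ)/def2-SVP in the gas phase and every barrier as measured from the reactant at its lowest located minimum. On that footing the step has to cross a barrier of 33.1 kcal/mol above the reactant at its lowest located minimum, in electronic energy at ωB97M-V/def2-TZVP//B3LYP-D3(BJ)/def2-SVP in the gas phase.

B: Now add zero-point energy.

A: The step then carries a barrier of 31.9 kcal/mol above the reactant at its lowest located minimum, in electronic energy with zero-point energy at ωB97M-V/def2-TZVP//B3LYP-D3(BJ)/def2-SVP in the gas phase.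

B: And enthalpy?

A: The calculation places it at a barrier of 31.4 kcal/mol above the reactant at its lowest located minimum, in enthalpy at ωB97M-V/def2-TZVP//B3LYP-D3(BJ)/def2-SVP in the gas phase.

B: Free energy next, with every vibration harmonic?

A: That treatment gives a barrier of 34.3 kcal/mol above the reactant at its lowest located minimum, in free energy (harmonic, 1 atm) at ωB97M-V/def2-TZVP//B3LYP-D3(BJ)/def2-SVP in the gas phase.

B: What happens to the low modes in Grimme's treatment?

A: Each vibration's entropy lies between that of a harmonic oscillator and that of a free rotor, the softer the vibration the closer to the rotor, while zero-point energy and enthalpy stay harmonic. With that treatment the step shows a barrier of 33.0 kcal/mol above the reactant at its lowest located minimum, in free energy (low modes after Grimme, 1 atm) at ωB97M-V/def2-TZVP//B3LYP-D3(BJ)/def2-SVP in the gas phase.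

B: And with the other standard state?

A: The harmonic route arrives at a barrier of 34.3 kcal/mol above the reactant at its lowest located minimum, in free energy (harmonic, 1 M) at ωB97M-V/def2-TZVP//B3LYP-D3(BJ)/def2-SVP in the gas phase. The route after Grimme arrives at a barrier of 33.0 kcal/mol above the reactant at its lowest located minimum, in free energy (low modes after Grimme, 1 M) at ωB97M-V/def2-TZVP//B3LYP-D3(BJ)/def2-SVP in the gas phase.

B: Keep the geometries and change the level. What comes out?

A: One set of structures, the saddle point and the minima on both sides as optimised at B3LYP-D3(BJ)/def2-SVP, gives a barrier in electronic energy above the reactant at its lowest located minimum in the gas phase of 33.8 kcal/mol at B3LYP-D3(BJ)/def2-SVP, 27.4 kcal/mol at B3LYP-D3(BJ)/def2-TZVP, 34.1 kcal/mol at PBE0-D3(BJ)/def2-SVP, 39.5 kcal/mol at ωB97X-D/def2-SVP and 33.1 kcal/mol at ωB97M-V/def2-TZVP.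

B: And each change against the level of the geometries?

A: In electronic energy in the gas phase, the change from B3LYP-D3(BJ)/def2-SVP to B3LYP-D3(BJ)/def2-TZVP//B3LYP-D3(BJ)/def2-SVP lowers the barrier, counted from the reactant at its lowest located minimum, by 6.4 kcal/mol. Then, in electronic energy in the gas phase, the change from B3LYP-D3(BJ)/def2-SVP to PBE0-D3(BJ)/def2-SVP//B3LYP-D3(BJ)/def2-SVP moves the barrier, counted from the reactant at its lowest located minimum, by 0.3 kcal/mol: the two values count as about the same. And in electronic energy in the gas phase, the change from B3LYP-D3(BJ)/def2-SVP to ωB97X-D/def2-SVP//B3LYP-D3(BJ)/def2-SVP raises the barrier, counted from the reactant at its lowest located minimum, by 5.7 kcal/mol.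

B: Where does the step lead?

A: One calculation shows a reaction energy that comes to 1.4 kcal/mol between the minima at the two ends of the path, in electronic energy at B3LYP-D3(BJ)/def2-SVP in the gas phase. Another shows a reaction energy that comes to -10.1 kcal/mol between the minima at the two ends of the path, in electronic energy at ωB97M-V/def2-TZVP//B3LYP-D3(BJ)/def2-SVP in the gas phase.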